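`C1COC([CH2:7][OH:1])O1.C1CC1[N:9]=[CH2:5]>>C1COC([CH:7]=[O:1])O1.C1CC1[NH:9][CH3:5]`

`c1coc([CH2:7][OH:1])n1.C1CC1[N:9]=[CH2:5]>>c1coc([CH:7]=[O:1])n1.C1CC1[NH:9][CH3:5]`

The two reactions shown share their class: either one, taken from left to right as drawn, is an uncatalysed transfer of two hydrogens from an alcohol to an imine.

The 1,3-dioxolan-2-yl member and the oxazol-2-yl member share one imine on the left-hand side, in which N9 carries a cyclopropyl ring and a double bond to the methylene carbon C5, and one secondary amine on the right-hand side. Beside that imine, the left-hand side of each member holds a primary alcohol, with O1 on C7; the right-hand side holds the corresponding aldehyde. The right-hand side has two new bonds, H7-C5 and H1-N9, and two are gone, H7-C7 and O1-H1. C7-O1 rises to a double bond, and C5-N9 drops to a single bond. The one group that is changed stands on C7. In the 1,3-dioxolan-2-yl member it is a saturated five-membered ring whose attachment carbon lies between two oxygens; in the oxazol-2-yl member it is an unsaturated five-membered ring whose attachment carbon lies between one oxygen and one nitrogen. On both sides of each reaction that ring carbon is bonded directly to C7, so the group sits on an atom whose bonds change.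

A difference of 1.0 kcal/mol or less is too close to call; above that, the lower reaction energy is the more negative or less positive one; the four reaction energies are electronic energies, computed at B3LYP-D3(BJ)/def2-SVP; right-hand side less left-hand side, taken between the separate, relaxed molecules of the two sides: that is either member's reaction energy; reactants and products keep their gas-phase structures, and the solvent model is applied to these in a single-point calculation.

In the gas phase the 1,3-dioxolan-2-yl member shows a reaction energy of -0.6 kcal/mol, the oxazol-2-yl member one of -6.9 kcal/mol: a difference of 6.3 kcal/mol, and the oxazol-2-yl member lies lower.

In a conductor-like polarizable continuum model of acetonitrile, -0.1 kcal/mol is computed as the reaction energy of the 1,3-dioxolan-2-yl member, -7.3 kcal/mol as that of the oxazol-2-yl member, so that the oxazol-2-yl member lies 7.2 kcal/mol lower.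

The difference, the oxazol-2-yl member's reaction energy less the 1,3-dioxolan-2-yl member's, is what a formal exchange would cost or give: the oxazol-2-yl member's reaction forwards together with the 1,3-dioxolan-2-yl member's backwards.

The shifts from the gas phase to the conductor-like model of acetonitrile are +0.5 kcal/mol (the 1,3-dioxolan-2-yl member) and -0.4 kcal/mol (the oxazol-2-yl member); the difference was -6.3 kcal/mol and becomes -7.2 kcal/mol: a change of 0.9 kcal/mol.

For this class the count runs over 133 pairs, which draw on 123 reactions: a pair's difference changes by a median of 0.5 kcal/mol, against 0.6 kcal/mol for a reaction energy alone, both as sizes; in eight pairs out of ten the change is 1.0 kcal/mol or less; a lower member is named in the gas phase in 91 pairs; in the conductor-like model of acetonitrile that member stays lower in 89, gives way in none, and the call is too close in 2; that count includes this pair.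

If a further pair from the class is to be judged, carry the difference in the gas phase over unchanged; eight times out of ten the difference in the conductor-like model of acetonitrile lies within 1.0 kcal/mol of that; in 89 of the 91 ranked pairs the lower member stays the same; for a single reaction energy the median shift is 0.6 kcal/mol, above the difference's 0.5 kcal/mol yet under two times that; whether the continuum model is right in itself, these counts do not say.

In this pair the difference changes by 0.9 kcal/mol, within the rule's 1.0 kcal/mol; in the gas phase as in the conductor-like model of acetonitrile, the lower reaction energy belongs to the oxazol-2-yl member.

How often such an estimate holds was counted on some computed cases of the class; for further cases it may hold less often.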